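In `C[n:5]1[n:4][n:6][c:1](-c2ccc(C3OCCO3)cc2)[n:7]1>>C[N-:5][N+:7]#[C:1]c1ccc(C2OCCO2)cc1.[N:4]#[N:6]`, C1-N6 breaks and N5-N4 breaks. No pair of atoms that stands apart in the reactant is joined in the products. As drawn, from left to right, this step is a loss of dinitrogen from a 2-substituted tetrazole to a nitrile imine.

What is the reactant? It is a tetrazole, a five-membered ring of four nitrogens and one carbon. The ring runs from N5 to N4 to N6 to C1 to N7 and closes back on N5. A methyl group stands on N5, and a benzene ring stands on C1. Para to C1, that benzene ring bears a five-membered cyclic acetal. The acetal carbon is joined to the benzene ring and to two oxygens, and two methylene carbons link those oxygens. The reactant carries no formal charge.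

What becomes of N4 and N6? They are the whole of the second product, dinitrogen, and N4-N6 is drawn there as a triple bond. Each of the two atoms has the other as its sole neighbour.

What is left of the ring? The nitrile imine holds an open chain of three atoms, C1, N7 and N5. C1-N7 is drawn there as a triple bond, and C1 has two neighbours, N7 and the benzene ring.

Where do the formal charges stand? N7 carries a formal positive charge and N5 a formal negative one, on adjacent atoms of the chain. N5 has two neighbours, N7 and the methyl carbon.

The geometries come from B3LYP-D3(BJ)/def2-SVP and stay the same at both levels; the energies are electronic, in the gas phase; a reaction energy is the difference between the separate, relaxed molecules of the two sides. The reaction energy of this step is 24.2 kcal/mol at B3LYP/def2-SVP, 28.1 kcal/mol at B3LYP-D3(BJ)/def2-SVP: a shift of +3.9 kcal/mol. In this class, with 274 steps counted, the median shift is +3.6 kcal/mol and eight of ten fall between +2.9 kcal/mol and +4.3 kcal/mol; this step, one of those counted, lies inside that span. With a further step of this class in hand, the estimate of the reaction energy at B3LYP-D3(BJ)/def2-SVP is the value at B3LYP/def2-SVP plus 3.6 kcal/mol, give or take 0.7 kcal/mol, that span's farthest reach from its median; that margin is on the change of level alone. Worked on this step, 24.2 kcal/mol plus 3.6 kcal/mol makes 27.8 kcal/mol, against 28.1 kcal/mol at B3LYP-D3(BJ)/def2-SVP, a gap of 0.3 kcal/mol, inside the margin.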